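Question: how does `[H]/N=C\CCN(N)/C(C)=N\[H]` fragment in a single step into `[H]/N=C(C)\N=N\[H]` and `NC1CC1`, which bonds change along the path, and how high is the barrier?

Start with what the drawn structures show. In the labelled reactant `[H]/N=C(/C)[N:5]([NH2:4])[CH2:9]C/[CH:6]=[N:2]\[H]` the nitrogen N5 carries three groups: the amino nitrogen N4, which bears H4; the methylene carbon C9; and an amidine carbon with a methyl group and an imine nitrogen of its own. From C9 the chain runs over one further methylene group to the imine carbon C6, which is doubly bonded to N2. The products are a diazene that keeps the amidine group on N5, and a three-membered carbon ring with an amino group on C6. Four bonds must therefore change as drawn. C6-C9 forms and closes the small ring. N2-H4 forms. C9-N5 breaks and separates the two fragments. H4-N4 breaks. The drawing also shows that N5-N4 rises to a double bond and that C6-N2 drops to a single bond. At the transition state the reacting atoms form a ring of six atoms.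

What would one expect from the structures alone? The forecaster reasoned that the growing nitrogen-nitrogen double bond should weaken the link between C9 and N5 as the hydrogen leaves N4. It expected the hydrogen shift and the cleavage at C9 to go ahead of the ring closure. The forecaster argued that pinching the chain into a three-membered ring would be demanding, so that the closure should come at the end. The forecaster pictured a path in two stages over one barrier, with fragmentation and hydrogen transfer followed by the closure, which it expected on the far side of the saddle. The barrier was expected to be that of an unactivated cyclic fragmentation, which the forecaster thought would be tempered by the diazene and its amidine neighbour. The transition state should, in the forecaster's view, stand midway in overall progress.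

Now follow the path itself. Two conventions are needed: energies are given in electronic energy at B3LYP-D3(BJ)/def2-SVP in the gas phase, unless something else is named, and a barrier is counted from the minimum at the reactant end of the path. In addition, charges are IAO charges and bond orders are Wiberg bond orders in the IAO basis.

The place to look near the reactant end is the pair of contacts that close the six-atom ring, C6 to C9 and N2 to H4, beside the two bonds that are still drawn. There the calculation finds that 25% into the stretch of the path in which the bonds change, the electronic energy at B3LYP-D3(BJ)/def2-SVP in the gas phase stands at 39.3 kcal/mol above the minimum at the reactant end of the path; C6-C9 is 2.31 Å long (bond order 0.05), N2-H4 is 1.81 Å long (0.09), C9-N5 is 1.92 Å long (0.76), H4-N4 is 1.04 Å long (0.82).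

Next comes the question of where the top of the path lies; the transition state lies at 61% of the stretch of the path in which the bonds change. On its character, the blind forecast that the transition state would be central holds: judged by how far the bond changes have come, the transition state is central.

The hydrogen H4 sits between its two nitrogen atoms, and the computed path settles how its two bonds relate: along the path H4-N4 and N2-H4 change together. As to the sequence of hydrogen loss and ring closure, the blind forecast that H4-N4 would change before C6-C9 along the path stays open: the calculation does not settle it. The forecast that the path would run in two stages does not hold: along the path the bonds change in one stage.

The height of the top is the next thing to ask for. The path passes over a 64.2 kcal/mol barrier in electronic energy above the minimum at the reactant end of the path at B3LYP-D3(BJ)/def2-SVP in the gas phase. A single-point energy on the same geometries yields a 73.7 kcal/mol barrier in electronic energy above the minimum at the reactant end of the path at ωB97M-V/def2-TZVP//B3LYP-D3(BJ)/def2-SVP in the gas phase. Concerning the height, the blind forecast of 44.0 kcal/mol for the barrier in electronic energy above the minimum at the reactant end of the path at B3LYP-D3(BJ)/def2-SVP in the gas phase lies 20.2 kcal/mol under the calculated value.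

What remains is the product end, where the carbon ring and the new amino group are to be inspected beside the gap between the two fragments: 100% into the stretch of the path in which the bonds change, the electronic energy at B3LYP-D3(BJ)/def2-SVP in the gas phase stands at 42.6 kcal/mol above the minimum at the reactant end of the path; C6-C9 is 1.59 Å long (bond order 0.88), N2-H4 is 1.02 Å long (0.85), C9-N5 is 2.47 Å long (0.05), H4-N4 is 1.90 Å long (0.07).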